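Notes to self on the hydrogen shift in the methoxy pyrazole. What the forecaster could see: the two drawn structures, the list of bonds that change, the method and the medium. What it could not see: any energy, any length, any bond order. The whole step is `CO[c:3]1[n:2][nH:4]c[cH:7]1>>CO[C@H:3]1[N-:2][NH:4]C=[C+:7]1`.

Reading the drawing. The reactant `CO[c:3]1[cH:7]c[nH:4][n:2]1` is a five-membered ring with two neighbouring nitrogens, N2 and N4, and a methoxy group on C3. H7 sits on C7, the ring carbon next to C3. In the step C7-H7 breaks and C3-H7 forms. C3 ends up with four single bonds, carrying both the methoxy group and the former H7. In the product `CO[C@@H:3]1[C+:7]=C[NH:4][N-:2]1` the drawing puts a formal negative charge on N2 and a formal positive charge on C7. The reacting atoms C3, C7 and H7 make a ring of three atoms at the transition state.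

Now the forecast. The forecaster reasoned that the shift destroys the ring's cyclic delocalisation and leaves separated charges. It thought the positive charge on C7 could get some relief through the remaining double bond from the lone pair on N4. It thought the negative charge on N2 would have few places to spread to. The forecaster concluded that the product should lie very high above the reactant, and that the barrier should lie higher still. It pictured the hydrogen bridging two adjacent carbons in a three-centre arrangement, which it expected to be costly. From the steep climb the forecaster inferred that the transition state should look like the product. It expected H7 to be closer to C3 than to C7. The new bond to C3 was expected to be only slightly stretched beyond an ordinary carbon-hydrogen bond, and the old bond to C7 was expected to be noticeably stretched. For the barrier it guessed a value that it judged typical of hydrogen migrations of this dearomatising, charge-separating kind.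

Next, geometry from the calculation. H7 starts with C7-H7 at 1.09 Å at the reactant end of the path. At the saddle point the calculation gives 1.17 Å for C3-H7 and 1.69 Å for C7-H7 at the transition state. The new bond finishes with C3-H7 at 1.14 Å at the product end of the path. The saddle point has a single imaginary frequency of 432i cm-1, and of the stretching of the two forming and breaking bonds in the imaginary mode, C7-H7 makes up 97%.

For how far the bonds have gone I need a convention: bond orders are Wiberg bond orders in the IAO basis and charges are IAO charges. The calculation gives a C3-H7 bond order of 0.70 at the transition state and a C7-H7 bond order of 0.16. As a summary of progress, the two forming and breaking bonds have made 88% of their change in bond order on average. On the sequence of the two, C7-H7 and C3-H7 are about equally far along at the transition state. The two ring bonds at N2 also respond: the calculation gives a C3-N2 bond order of 1.05 at the transition state and an N2-N4 bond order of 1.45. For the charge on the migrating hydrogen the calculation gives 0.15 e on H7 at the reactant end of the path and 0.21 e on H7 at the transition state. On the overall course, the path has a single stage.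

Energies. Convention to remember: unless something else is named, an energy here is an electronic energy at B3LYP-D3(BJ)/def2-SVP in the gas phase, and a barrier is counted from the minimum at the reactant end of the path. The calculation gives a barrier of 94.7 kcal/mol in electronic energy above the minimum at the reactant end of the path at B3LYP-D3(BJ)/def2-SVP in the gas phase. For the step as a whole it gives a reaction energy of 94.2 kcal/mol in electronic energy between the minima at the two ends of the path at B3LYP-D3(BJ)/def2-SVP in the gas phase.

Verdicts, item by item. On where the transition state lies: the blind forecast that the transition state would be late holds: the transition state is late. On the new bond: the blind forecast of 1.22 Å for C3-H7 at the transition state came out 0.05 Å too long, which counts as a hit. On the old bond: the forecast of 1.42 Å for C7-H7 came out 0.27 Å too short. On the height of the climb: the blind forecast of 80.0 kcal/mol for the barrier in electronic energy above the minimum at the reactant end of the path at B3LYP-D3(BJ)/def2-SVP in the gas phase came out 14.7 kcal/mol too low.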